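The bonds that have to be made and broken can be read from `C[c:3]1[n:6][n:11][cH:8][n:10][n:5]1.COC[C:4]#[C:7]C>>COC[C:4]1=[C:7](C)[C@H:8]2[N:11]=[N:6][C@:3]1(C)[N:5]=[N:10]2`: C3-C4 and C8-C7 form, and no pair of atoms bonded on the left is parted on the right. The step drawn here, read from left to right, is a Diels-Alder reaction of an azine with an alkyne.

The left side holds two molecules. The first, `C[c:3]1[n:6][n:11][cH:8][n:10][n:5]1`, is a six-membered ring of four nitrogen atoms and two carbon atoms. The second, `C[C:7]#[C:4]COC`, is an open chain with a carbon-carbon triple bond. In the ring, C3 carries a methyl group and C8 a hydrogen; in the chain, C4 carries a methoxymethyl group and C7 a methyl group. The right side holds one bicyclic molecule, `COC[C:4]1=[C:7](C)[C@H:8]2[N:11]=[N:6][C@:3]1(C)[N:5]=[N:10]2`. Its bridgehead atoms are C3 and C8, joined through three bridges of two atoms each, which contain C4-C7, N5-N10 and N6-N11. C3-N5, C3-N6, C8-N10 and C8-N11 each drop to a single bond. N5-N10 and N6-N11 each rise to a double bond. C4-C7, a triple bond on the left, is a double bond on the right. C3 and C8 each have four single bonds in the product, and both are drawn as stereocentres.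

In this class two molecules become one; each reaction energy is the difference between the separate, relaxed molecules of the two sides: what the product side has, less what the reactant side has; everything here is at B3LYP-D3(BJ)/def2-SVP in the gas phase, the geometries and harmonic frequencies too; 298.15 K, every species an ideal gas at 1 atm; the entropy term means minus the temperature times the entropy of the product side less that of the reactant side, so lost entropy shows as a plus. For this step the calculation gives a reaction energy of -40.5 kcal/mol in electronic energy and of -20.2 kcal/mol in free energy: its correction is +20.3 kcal/mol. One molecule is left where two moved and turned freely, their lost motion now vibration: the entropy term alone comes to +18.0 kcal/mol; the remaining +2.3 kcal/mol of the correction comes from zero-point energy and thermal enthalpy. Leaving the class aside and counting all 30,148 computed steps in which two molecules become one, none larger than 28 non-hydrogen atoms, the corrections centre on a median of +18.1 kcal/mol, with four in five between +16.0 kcal/mol and +19.8 kcal/mol; so the rule by the count of molecules reads, for a step of no known class: its electronic reaction energy plus 18.1 kcal/mol, with 2.1 kcal/mol as the margin. That count is mostly of cycloadditions, though, and a whole class of any kind can lie outside its margin, often at about 15 kcal/mol. For the 182 steps counted in this class alone the correction has a median of +17.7 kcal/mol and spans +15.7 kcal/mol to +19.3 kcal/mol in four cases of five; this step's own correction lies over that range. The class's own rule puts the reaction energy in free energy of a further step of the class at its electronic reaction energy plus 17.7 kcal/mol, margin 2.0 kcal/mol, that range's farthest reach from its median, which covers at least four in five of the counted steps; a margin here is on the correction alone, not on the reaction energy's own accuracy. For this step the estimate by the count of molecules is -22.4 kcal/mol, the computed value -20.2 kcal/mol: 2.2 kcal/mol away, outside the count's margin of 2.1 kcal/mol. Worked with the class's median, -40.5 kcal/mol plus 17.7 kcal/mol comes to -22.8 kcal/mol, which lies 2.6 kcal/mol from the computed -20.2 kcal/mol, outside the class's margin of 2.0 kcal/mol; here the rule by the count of molecules comes nearer.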